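`CC(=O)/[CH:2]=[N+:8](/C)[O-:6].COB(OC)[C:7]#[CH:5]`

Five atoms make up the ring in which the bonds change, C2, N8, O6, C7 and C5, and the labels stand on them in the reaction: `CC(=O)/[CH:2]=[N+:8](/C)[O-:6].COB(OC)[C:7]#[CH:5]>>COB(OC)[C:7]1=[CH:5][C@@H:2](C(C)=O)[N:8](C)[O:6]1`. The step drawn here, read from left to right, is a 1,3-dipolar cycloaddition of a nitrone to an alkyne.

In the left partner, C2 carries the acetyl group and is double-bonded to N8. N8 carries a methyl group and O6, with the positive charge on N8 and the negative charge on O6. In the other partner, C5 and C7 share a triple bond, and C7 carries the boron atom with its two methoxy groups. On the right, C2-C5 is a new bond and O6-C7 is a new bond, so two bonds form and a ring closes. C2-N8 drops to a single bond, and C5-C7 stands as a double bond.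

How high is the climb to the saddle point that joins these two molecules? What follows is electronic energy at ωB97M-V/def2-TZVP on geometries from B3LYP-D3(BJ)/def2-SVP in the gas phase, with each barrier counted from the separated molecules, wherever nothing else is named. The calculation finds a 9.2 kcal/mol barrier in electronic energy above the separated molecules at ωB97M-V/def2-TZVP//B3LYP-D3(BJ)/def2-SVP in the gas phase.

What becomes of that height when the energy is of another kind? With zero-point energy the step has a 9.9 kcal/mol barrier in electronic energy with zero-point energy above the separated molecules at ωB97M-V/def2-TZVP//B3LYP-D3(BJ)/def2-SVP in the gas phase. Enthalpy brings a 9.5 kcal/mol barrier in enthalpy above the separated molecules at ωB97M-V/def2-TZVP//B3LYP-D3(BJ)/def2-SVP in the gas phase. The free energy of activation is the difference in Gibbs free energy between the transition state and the separated reactants at a stated temperature and standard state. For this step it comes to a 23.2 kcal/mol barrier in free energy (harmonic, 1 atm) above the separated molecules at ωB97M-V/def2-TZVP//B3LYP-D3(BJ)/def2-SVP in the gas phase. Next comes a 23.9 kcal/mol barrier in free energy (low modes after Grimme, 1 atm) above the separated molecules at ωB97M-V/def2-TZVP//B3LYP-D3(BJ)/def2-SVP in the gas phase. The switch of standard state brings a 21.3 kcal/mol barrier in free energy (harmonic, 1 M) above the separated molecules at ωB97M-V/def2-TZVP//B3LYP-D3(BJ)/def2-SVP in the gas phase. The same switch for the other treatment of the low modes brings a 22.0 kcal/mol barrier in free energy (low modes after Grimme, 1 M) above the separated molecules at ωB97M-V/def2-TZVP//B3LYP-D3(BJ)/def2-SVP in the gas phase.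

Keep the geometries and change the level: what becomes of the barrier? On the geometries optimised at B3LYP-D3(BJ)/def2-SVP, the saddle point's and those of the minima on both sides, the barrier in electronic energy above the separated molecules in the gas phase comes to 4.3 kcal/mol at B3LYP-D3(BJ)/def2-SVP, 12.7 kcal/mol at B3LYP/6-31G(d), 3.8 kcal/mol at B3LYP-D3(BJ)/6-31G(d), 8.8 kcal/mol at M06-2X/6-311+G(d,p) and 9.2 kcal/mol at ωB97M-V/def2-TZVP. Each of these can be set beside the level of the geometries. From B3LYP-D3(BJ)/def2-SVP to B3LYP/6-31G(d)//B3LYP-D3(BJ)/def2-SVP the barrier, counted from the separated molecules, rises by 8.4 kcal/mol; both barriers are in electronic energy in the gas phase. From B3LYP-D3(BJ)/def2-SVP to B3LYP-D3(BJ)/6-31G(d)//B3LYP-D3(BJ)/def2-SVP the barrier, counted from the separated molecules, moves by 0.5 kcal/mol: the two values count as about the same; both barriers are in electronic energy in the gas phase. From B3LYP-D3(BJ)/def2-SVP to M06-2X/6-311+G(d,p)//B3LYP-D3(BJ)/def2-SVP the barrier, counted from the separated molecules, rises by 4.5 kcal/mol; both barriers are in electronic energy in the gas phase.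

What does a continuum around the molecules do to the barrier? Four calculations address that. In the first, the barrier, counted from the separated molecules, rises by 3.9 kcal/mol on the way from the gas phase into a conductor-like polarizable continuum model of acetonitrile, at B3LYP-D3(BJ)/def2-SVP, in electronic energy. In the second, the barrier, counted from the separated molecules, rises by 3.0 kcal/mol on the way from the gas phase into the SMD (solvation model based on density) continuum model of acetonitrile, at B3LYP-D3(BJ)/def2-SVP, in electronic energy. In the third, the barrier, counted from the separated molecules, rises by 2.2 kcal/mol on the way from the gas phase into a conductor-like polarizable continuum model of toluene, at B3LYP-D3(BJ)/def2-SVP, in electronic energy. In the fourth, the barrier, counted from the separated molecules, rises by 1.7 kcal/mol on the way from the gas phase into the SMD (solvation model based on density) continuum model of toluene, at B3LYP-D3(BJ)/def2-SVP, in electronic energy.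

Where does the step lead? The ring closure has a reaction energy of -30.8 kcal/mol in electronic energy between the minima at the two ends of the path at B3LYP-D3(BJ)/def2-SVP in the gas phase. The step has a reaction energy of -35.4 kcal/mol in electronic energy between the minima at the two ends of the path at ωB97M-V/def2-TZVP//B3LYP-D3(BJ)/def2-SVP in the gas phase.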